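`Cl[C:4]([CH:6]=[C:10]=[O:3])=[O:8].C[Si](C)(C)[C:5]#[CH:1]>>C[Si](C)(C)[c:5]1[c:10](=[O:3])[cH:6][c:4](Cl)[o:8][cH:1]1`

`C[C:4](=[O:8])[CH:6]=[C:10]=[O:3].C[Si](C)(C)[C:5]#[CH:1]>>C[Si](C)(C)[c:5]1[c:10](=[O:3])[cH:6][c:4](C)[o:8][cH:1]1`

The two reactions shown share their class: either one, taken from left to right as drawn, is a [4+2] cycloaddition of an alpha-oxoketene with an alkyne to a 4H-pyran-4-one.

The single change between the two structures is the group on C4: a chlorine atom in the chloro member, a methyl group in the methyl member. Two molecules stand on the left-hand side of each reaction. One is the alpha-oxoketene, where C4 carries the carbonyl oxygen O8 and is joined through C6 to the ketene carbon C10, which bears O3. The other is the alkyne, with a trimethylsilyl group on C5 and a hydrogen on C1. One molecule stands on the right-hand side: a six-membered ring running C5, C10, C6, C4, O8, C1. Two bonds are new there, O8-C1 and C10-C5. No bond breaks outright. O8-C4 drops to a single bond, and so does C6-C10. C1-C5, a triple bond on the left, is a double bond in the ring. C4-C6 rises to a double bond. The changed group sits directly on C4, an atom whose bonds change, on both sides. On the left that atom is the carbonyl carbon; on the right it is the ring carbon between O8 and C6, next to O8, an end of a new bond.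

Only the level changes; the reaction energies stay electronic and in the gas phase; lower means further towards the negative; at 1.0 kcal/mol or less apart, two reaction energies are too close to call; the structures of reactants and products were optimised once, at B3LYP-D3(BJ)/def2-SVP, and both levels use them; both reaction energies are defined alike: the difference between the separate, relaxed molecules of the two sides, with the left-hand side subtracted.

At B3LYP-D3(BJ)/def2-SVP the reaction energy of the chloro member is -48.2 kcal/mol and that of the methyl member -60.9 kcal/mol: the methyl member is lower in reaction energy by 12.7 kcal/mol.

Taken at ωB97M-V/def2-TZVP, the reaction energy is -42.2 kcal/mol in the chloro member's case and -52.7 kcal/mol in the methyl member's: the methyl member is lower in reaction energy by 10.5 kcal/mol.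

On paper, the methyl member's reaction forwards and the chloro member's backwards add up to an exchange, whose energy is the methyl member's reaction energy less the chloro member's.

Between B3LYP-D3(BJ)/def2-SVP and ωB97M-V/def2-TZVP the shifts in reaction energy are +6.0 kcal/mol for the chloro member, +8.2 kcal/mol for the methyl member; that takes the difference from -12.7 kcal/mol to -10.5 kcal/mol: a change of 2.2 kcal/mol.

From 229 reactions of this class 333 pairs were formed and counted: 0.6 kcal/mol is the median size of a difference's change, 6.0 kcal/mol that of a reaction energy's shift; in eight pairs out of ten the change is 1.4 kcal/mol or less; for the 217 pairs that can be ranked at B3LYP-D3(BJ)/def2-SVP, the ranking at ωB97M-V/def2-TZVP is the same in 194, reversed in none and too close to call in 23; that count includes this pair.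

Given a further pair from this class, take the difference as it stands at B3LYP-D3(BJ)/def2-SVP and use that value at ωB97M-V/def2-TZVP: eight pairs out of ten stay within 1.4 kcal/mol; in 194 of the 217 ranked pairs the lower member stays the same; single reaction energies are shifted at least twice as much, 6.0 kcal/mol against 0.6 kcal/mol in the median; whether either level is right in itself, these counts do not say.

This pair: a change of 2.2 kcal/mol in the difference, outside the 1.4 kcal/mol that covers eight pairs in ten; at B3LYP-D3(BJ)/def2-SVP as at ωB97M-V/def2-TZVP, the lower reaction energy belongs to the methyl member.

How often such an estimate holds was counted on some computed cases of the class; for further cases it may hold less often.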